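The aldehyde `Clc1ccccc1[CH:7]=[O:8]` bears a chlorophenyl ring on its carbonyl carbon C7, and O8 is its carbonyl oxygen; the chlorine sits on the ring carbon next to the one that bears C7. The diene `C/[CH:1]=[CH:9]/[CH:4]=[CH2:6]` ends in a methylene group at C6, and its other terminus, C1, carries a methyl group. The diene of the other member, `[CH2:6]=[CH:4][CH:9]=[CH2:1]`, has a hydrogen on C1 and is the same in every other respect. Both dienes meet the same aldehyde. For the methyl member the reaction is drawn as `C/[CH:1]=[CH:9]/[CH:4]=[CH2:6].Clc1ccccc1[CH:7]=[O:8]>>C[C@@H:1]1[CH:9]=[CH:4][CH2:6][C@@H:7](c2ccccc2Cl)[O:8]1`. Two bonds form, C6-C7 and C1-O8, so a ring of six atoms closes with the oxygen in it. C7-O8 drops to a single bond, and C4-C9 rises to a double bond, while C6-C4 and C9-C1 each drop to a single bond. The group that varies sits directly on a reacting atom: C1 is the terminus that takes up the new bond to O8. The hydrogen member closes the same ring, with a methylene group at C1 next to the oxygen.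

From these structures alone, the methyl group would be expected to lower the barrier. The forecaster reasoned that the diene would donate into the strongly polarized carbonyl. It reasoned that positive charge would concentrate at C1 in the transition state. A methyl group on that atom should stabilize the charge and should raise the occupied frontier orbital of the diene. The forecaster expected any penalty at the forming C1-O8 bond to be small. The forecaster concluded that the methyl member would have the lower barrier, and that the gap would be what one donating alkyl group gives at a charge-bearing terminus.

Unless something else is named, barriers are counted from the separated molecules and given in electronic energy, in the gas phase, at ωB97M-V/def2-TZVP//B3LYP-D3(BJ)/def2-SVP. The members are compared by their exo transition states, and the endo ones are left out. The barrier in electronic energy above the separated molecules at ωB97M-V/def2-TZVP//B3LYP-D3(BJ)/def2-SVP in the gas phase of the methyl member lies 3.3 kcal/mol below that of the hydrogen member. On the direction of the effect, the blind forecast that the methyl member would have the lower barrier holds: the barrier in electronic energy above the separated molecules at ωB97M-V/def2-TZVP//B3LYP-D3(BJ)/def2-SVP in the gas phase for the methyl member, 22.0 kcal/mol, is lower than that for the hydrogen member, 25.3 kcal/mol. The blind forecast of 1.5 kcal/mol for the gap by which the methyl member would lie below the other, both barriers taken in electronic energy above the separated molecules at ωB97M-V/def2-TZVP//B3LYP-D3(BJ)/def2-SVP in the gas phase, came out 1.8 kcal/mol too small, which counts as a hit.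

The methyl group stands on C1. The bond to ask about next is C1-O8. C1-O8 at the transition state of the methyl member, 1.99 Å, is longer than that bond at the transition state of the hydrogen member, 1.95 Å. At the other end of the diene, C6-C7 at the transition state of the methyl member, 2.09 Å, is shorter than that bond at the transition state of the hydrogen member, 2.13 Å. For the progress of these two bonds, bond orders are Wiberg bond orders in the IAO basis, at B3LYP-D3(BJ)/def2-SVP. The two members are about the same in the share of its change in bond order that C6-C7 has made and the share of its change in bond order that C1-O8 has made, all at the transition state. At the transition state of the hydrogen member, C6-C7 and C1-O8 are about equally far along. Along the whole path, the transition state is central in both members. Turning to the products of the two reactions, the reaction energy in electronic energy between the separate, relaxed molecules of the two sides at ωB97M-V/def2-TZVP//B3LYP-D3(BJ)/def2-SVP in the gas phase for the hydrogen member, -26.5 kcal/mol, and that for the methyl member, -26.8 kcal/mol, are about the same. Finally, the barrier in electronic energy above the separated molecules at B3LYP-D3(BJ)/def2-SVP in the gas phase for the methyl member, 17.1 kcal/mol, is lower than that for the hydrogen member, 19.8 kcal/mol.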